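A paper can quote the reaction energy of this step in two kinds of energy: how far apart do they lie, which way, and what margin do I keep on a further step?

Start from the drawing, where the groups on the reacting atoms can be read off: `COC(=O)[N-:9]/[N+:5](C)=[N:6]/C.C[CH:3]=[CH2:7]>>COC(=O)[N:9]1[N:5](C)[N:6](C)[CH2:7][C@@H:3]1C`.

The step drawn here, read from left to right, is a 1,3-dipolar cycloaddition of an azimine to an alkene.

On the left stand two molecules. The azimine `C/[N:6]=[N+:5](\C)[N-:9]C(=O)OC` is an open chain of three nitrogens, N9, N5 and N6. N9, one end of the chain, has the formal negative charge and carries the methoxycarbonyl group. N5, the middle atom, has the formal positive charge and a methyl group. N6, the other end, is drawn double-bonded to N5 and bears a methyl group of its own. The alkene `[CH2:7]=[CH:3]C` is propene: C3 bears the methyl group and one hydrogen, and C7 is the methylene end, drawn double-bonded to C3.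

On the right stands one molecule, `COC(=O)[N:9]1[C@@H:3](C)[CH2:7][N:6](C)[N:5]1C`, with a five-membered ring of three nitrogens and two carbons. Two bonds form: N6-C7 puts the methylene end on the methylated end of the chain, and N9-C3 puts the methyl-bearing carbon on the end with the methoxycarbonyl group. N6-N5 drops to a single bond, and C7-C3 drops to a single bond. The formal charges on N9 and N5 are gone in the product, and C3 is a stereocentre, drawn with a defined configuration.

Geometries, harmonic frequencies and energies are all computed at B3LYP-D3(BJ)/def2-SVP in the gas phase; the class is one in which two molecules become one; each reaction energy is the difference between the separate, relaxed molecules of the two sides: what the product side has, less what the reactant side has; free energies are for ideal gases at 298.15 K, each species at 1 atm.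

This step's reaction energy: -40.7 kcal/mol in electronic energy, -22.3 kcal/mol in free energy; the correction is +18.4 kcal/mol.

Two molecules end as one, so free motion has turned into vibration: the entropy term alone comes to +15.0 kcal/mol; zero-point energy and thermal enthalpy make up the other +3.4 kcal/mol of the correction.

Over all 22,021 computed steps in which two molecules become one, whatever their class, none larger than 28 non-hydrogen atoms, the middle one of the corrections is +18.1 kcal/mol; four in five stay between +16.1 kcal/mol and +19.7 kcal/mol; without a class to go by, the estimate is the electronic reaction energy plus 18.1 kcal/mol, give or take 2.0 kcal/mol. The margin is too narrow for some kinds of joining, though, whose correction is only about 15 kcal/mol.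

In this class by itself 232 steps are counted: a median correction of +19.0 kcal/mol, with four in five from +17.4 kcal/mol to +19.8 kcal/mol; this step's own correction lies inside that range.

For a further step of the class: add 19.0 kcal/mol to its electronic reaction energy to obtain the one in free energy; margin 1.6 kcal/mol, as far as that range reaches from the median; the two margins come from how far the corrections scatter; the error of the level itself is in neither.

This step by the coarser rule: -22.6 kcal/mol, against -22.3 kcal/mol from the calculation, a gap of 0.3 kcal/mol, inside that rule's margin of 2.0 kcal/mol.

With the class's median instead, -40.7 kcal/mol plus 19.0 kcal/mol makes -21.7 kcal/mol, 0.6 kcal/mol away from the computed -22.3 kcal/mol, inside the class's margin of 1.6 kcal/mol; the nearer estimate is the coarser one.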